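Look at the reactant, `C[C:4](C)=[C:9](C)O[C:8](N)=[O:1]`, and read off what surrounds the atoms that are going to react. C9 and C4 are the two ends of a carbon-carbon double bond. C4 carries two methyl groups. C9 carries one methyl group and an oxygen atom, and that oxygen leads on to C8. What sits on C8? An amino group, the bridging oxygen just mentioned, and the carbonyl oxygen O1. You have, then, a carbonyl group and an alkene held in one molecule with a single oxygen atom between them.

Now look at the product, `CC1(C)O[C@@]2(N)O[C@@]12C`, or with its labels `C[C@@:9]12O[C@:8]1(N)[O:1][C:4]2(C)C`. Which bonds are new? C8-C9 forms and C4-O1 forms. In the drawing, C9-C4 drops to a single bond and C8-O1 drops to a single bond. Count the rings in the product with me. C9, C8, O1 and C4 make a ring of four atoms, and C9, the bridging oxygen and C8 make a ring of three; the two rings share the bond C8-C9. At the saddle point the reacting atoms form a ring of four atoms.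

What is open, then? How high is the climb to this saddle point? How much energy separates the two ends of the path? And how much does the barrier move when you keep the structures and change only the level? Before any energy, the convention: unless something else is named, an energy here is an electronic energy at B3LYP-D3(BJ)/def2-SVP in the gas phase, and a barrier is counted from the minimum at the reactant end of the path.

Start with the climb. The calculation gives this result: the barrier in electronic energy above the minimum at the reactant end of the path in the gas phase, always with the saddle point and the minima on both sides as optimised at B3LYP-D3(BJ)/def2-SVP, comes to 79.4 kcal/mol at B3LYP-D3(BJ)/def2-SVP, 80.4 kcal/mol at B3LYP/def2-SVP, 80.1 kcal/mol at M06-2X/def2-TZVP and 77.6 kcal/mol at ωB97M-V/def2-TZVP.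

What about the two ends of the path? At the level of the geometries the calculation gives a 50.1 kcal/mol reaction energy in electronic energy between the minima at the two ends of the path at B3LYP-D3(BJ)/def2-SVP in the gas phase. Next in the row, the calculation gives a 50.4 kcal/mol reaction energy in electronic energy between the minima at the two ends of the path at B3LYP/def2-SVP//B3LYP-D3(BJ)/def2-SVP in the gas phase. Then comes a 44.8 kcal/mol reaction energy in electronic energy between the minima at the two ends of the path at M06-2X/def2-TZVP//B3LYP-D3(BJ)/def2-SVP in the gas phase. The fourth value that the calculation gives is a 43.6 kcal/mol reaction energy in electronic energy between the minima at the two ends of the path at ωB97M-V/def2-TZVP//B3LYP-D3(BJ)/def2-SVP in the gas phase.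

Now go back to the barrier and set each single point against the starting level. For the third level in the row, in electronic energy in the gas phase, the change from B3LYP-D3(BJ)/def2-SVP to M06-2X/def2-TZVP//B3LYP-D3(BJ)/def2-SVP moves the barrier, counted from the minimum at the reactant end of the path, by 0.7 kcal/mol, which counts as about the same. For the fourth, in electronic energy in the gas phase, the change from B3LYP-D3(BJ)/def2-SVP to ωB97M-V/def2-TZVP//B3LYP-D3(BJ)/def2-SVP lowers the barrier, counted from the minimum at the reactant end of the path, by 1.7 kcal/mol.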